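Bonds to make and break in `CC(C)C[C:7](/[CH:3]=[N:8]/C)=[CH:5]/[O:4][C:1](C)=O>>CC(C)C/[C:7](=[CH:3]/[N:8](C)[C:1](C)=O)[CH:5]=[O:4]`: N8-C1 forms, O4-C1 breaks.

As drawn, from left to right, this step is a 1,5-shift of an acyl group from oxygen to nitrogen.

Reading the drawing: O4 sits on C5, C5 is double-bonded to C7, C7 carries the isobutyl group and C3, and C3 is double-bonded to N8, which carries a methyl group. So O4, C5, C7, C3 and N8 are a chain of five atoms, with the acetyl group on O4 at one end and N8 at the other. The drawn double bonds have to move along that chain: C7-C5 drops to a single bond, N8-C3 drops to a single bond, C3-C7 rises to a double bond and C5-O4 rises to a double bond. The right side has an aldehyde at C5 and the acetyl group on N8.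

The saddle point and the minima on both sides were optimised at B3LYP-D3(BJ)/def2-SVP in gas phase, and every other level here is a single point on those structures. Open for me: how high is the barrier at that level, what do the other two levels give for this same saddle point, and what does each level say about the two ends of the step?

Convention for these notes: unless something else is named, an energy here is an electronic energy at B3LYP-D3(BJ)/def2-SVP in the gas phase, and a barrier is counted from the reactant at its lowest located minimum.

Start with the structures as optimised: the calculation has a barrier in electronic energy above the reactant at its lowest located minimum at B3LYP-D3(BJ)/def2-SVP in the gas phase that comes to 13.4 kcal/mol. Next the single point with another basis set: this saddle point carries a barrier in electronic energy above the reactant at its lowest located minimum at B3LYP-D3(BJ)/6-31G(d)//B3LYP-D3(BJ)/def2-SVP in the gas phase that comes to 14.5 kcal/mol. Then the third level, on the same basis set as the second: the step comes out with a barrier in electronic energy above the reactant at its lowest located minimum at M06-2X/6-31G(d)//B3LYP-D3(BJ)/def2-SVP in the gas phase that comes to 16.1 kcal/mol.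

Now the two ends of the step, the acetyl group on O4 against the acetyl group on N8. Taking the levels in the same order, the step has a reaction energy in electronic energy between the separate, relaxed molecules of the two sides at B3LYP-D3(BJ)/def2-SVP in the gas phase that comes to -5.3 kcal/mol. The second level gives a reaction energy in electronic energy between the separate, relaxed molecules of the two sides at B3LYP-D3(BJ)/6-31G(d)//B3LYP-D3(BJ)/def2-SVP in the gas phase that comes to -4.0 kcal/mol. The third level gives a reaction energy in electronic energy between the separate, relaxed molecules of the two sides at M06-2X/6-31G(d)//B3LYP-D3(BJ)/def2-SVP in the gas phase that comes to -2.2 kcal/mol.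

Last come the barrier shifts against the level of the geometry, again in the same order of levels. In electronic energy in the gas phase, the change from B3LYP-D3(BJ)/def2-SVP to B3LYP-D3(BJ)/6-31G(d)//B3LYP-D3(BJ)/def2-SVP raises the barrier, counted from the reactant at its lowest located minimum, by 1.1 kcal/mol. For the third level, in electronic energy in the gas phase, the change from B3LYP-D3(BJ)/def2-SVP to M06-2X/6-31G(d)//B3LYP-D3(BJ)/def2-SVP raises the barrier, counted from the reactant at its lowest located minimum, by 2.7 kcal/mol.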